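`FC(F)(F)[C:5]([CH:9]=[C:6]=[O:8])=[O:10].Fc1ccc([C:7]#[CH:3])cc1`

What happens to the barrier of this ring-forming reaction when the 4-fluorophenyl group on the alkyne is replaced by chlorine?

Good question; let us start with what stays put. Both reactions use the same partner, `FC(F)(F)[C:5]([CH:9]=[C:6]=[O:8])=[O:10]`, with its trifluoromethyl group on C5, its carbonyl oxygen O10 on that same carbon, and C6 bonded to C9 and O8. Both bring that partner to a terminal alkyne whose two carbons are C7 and C3, and C3 carries a hydrogen in each case. Here is the 4-fluorophenyl member as drawn: `FC(F)(F)[C:5]([CH:9]=[C:6]=[O:8])=[O:10].Fc1ccc([C:7]#[CH:3])cc1>>Fc1ccc(-[c:7]2[c:6](=[O:8])[cH:9][c:5](C(F)(F)F)[o:10][cH:3]2)cc1`. Here is the chloro member: `FC(F)(F)[C:5]([CH:9]=[C:6]=[O:8])=[O:10].Cl[C:7]#[CH:3]>>FC(F)(F)[c:5]1[cH:9][c:6](=[O:8])[c:7](Cl)[cH:3][o:10]1`.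

Read the two drawings side by side and the same two bonds appear in each. O10-C3 forms, and C6-C7 forms. The drawn product is a six-membered ring with one oxygen in it, and the carbonyl oxygen O8 stays outside that ring.

Now for the one thing that differs: the group on C7. It sits directly on a reacting atom. C7 gains a bond to C6 in the reaction. Its neighbour C3 gains a bond as well, to O10. That leaves several things open. How high is the barrier for each member? How far have the new bonds come at each transition state? What charge sits on the atom that carries the group, and on its neighbour? Where does each step end?

Take the barrier. Unless something else is named, an energy here is an electronic energy at ωB97M-V/def2-TZVP on geometries from B3LYP-D3(BJ)/def2-SVP in the gas phase, and a barrier is counted from the separated molecules. In the calculation, from the 4-fluorophenyl member to the chloro member the barrier in electronic energy above the separated molecules at ωB97M-V/def2-TZVP//B3LYP-D3(BJ)/def2-SVP in the gas phase goes up by 1.3 kcal/mol, from 23.7 kcal/mol to 25.0 kcal/mol.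

Next, look inside the two transition states. Charges are IAO charges and bond orders are Wiberg bond orders in the IAO basis, at B3LYP-D3(BJ)/def2-SVP. The group stands on C7. The bond to ask about is C6-C7, and then its partner O10-C3. How far have they come, and how evenly? The transition state is early in both members, and the two members are about the same in the mean share of their change in bond order that the two forming bonds have made, the charge on O10, the charge on C6 and the synchronicity, all at the transition state.

Turn now to the atom that carries the group. In the computed structures, the charge on C7 at the transition state of the chloro member, -0.17 e, is more negative than that at the transition state of the 4-fluorophenyl member, -0.09 e. What about its neighbour, the carbon with the hydrogen? The 4-fluorophenyl member shows a charge of -0.04 e on C3 at the transition state of the 4-fluorophenyl member, and the chloro member shows a charge of -0.06 e on C3 at the transition state of the chloro member.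

Past the transition state, each member runs on to its ring. For the two ends of the step, the reaction energy in electronic energy between the separate, relaxed molecules of the two sides at ωB97M-V/def2-TZVP//B3LYP-D3(BJ)/def2-SVP in the gas phase for the 4-fluorophenyl member, -54.8 kcal/mol, is higher than that for the chloro member, -59.9 kcal/mol.

To close, back to the barriers of the two members: the barrier in electronic energy above the separated molecules at B3LYP-D3(BJ)/def2-SVP in the gas phase for the 4-fluorophenyl member, 16.0 kcal/mol, and that for the chloro member, 17.0 kcal/mol, are about the same.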